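`c1(c(Oc2ccnc([S:2]([CH2:7][C:3]([NH:1][c:5]3cccc(F)c3)=[O:4])(=O)=O)n2)c(cc(C#N)c1)C)C`

How high is the barrier for the turn at C3-N1 in this sulfonyl amide? Consider the drawing: `c1(c(Oc2ccnc([S:2]([CH2:7][C:3]([NH:1][c:5]3cccc(F)c3)=[O:4])(=O)=O)n2)c(cc(C#N)c1)C)C`. The structures and energies stem from the neural network potential OrbMol v2. S2 is a sulfonyl sulfur joining a pyrimidine ring to the methylene carbon C7. C7 bonds to C3, the carbonyl carbon, which carries O4 and N1. N1 bears H1 and C5, and C5 belongs to a benzene ring with fluorine at a meta position. The pyrimidine carries an ether oxygen as well, and this leads to a second benzene ring with two methyl groups and a cyano group. What happens here is a turn around the carbon-nitrogen bond in an N-aryl amide. At C3 the groups beside the axis are O4 and C7; at N1 they are H1 and C5.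

Which neighbour of N1 lies on the side of O4 at each end? How far does C3-N1 stretch during the turn? Does N1 keep its three bonds in one plane at the crossing? Which neighbouring bonds join the motion? How do the two ends compare in energy?

Take the shape at the three points first. The side of O4 is held by C5 in the form it leaves and by H1 in the form it reaches. The dihedral angle O4-C3-N1-H1 goes from about 175° through 66° in the transition state to about 0°. At the transition state the dihedral angle O4-C3-N1-C5 comes to -65°; it is about 5° in the form it leaves and about -170° in the form it reaches. At the transition state C5 and H1 straddle the carbonyl plane and lean toward O4. In the form it leaves C3-N1 is 1.37 Å, at the saddle point 1.44 Å, in the form it reaches 1.36 Å. At the saddle point the sum of the three bond angles at N1 comes to about 340°; it is 359° in the form it leaves and 360° in the form it reaches. C3-O4 moves from 1.21 Å through 1.20 Å in the transition structure to 1.22 Å. C3-C7 runs from 1.52 Å in the form it leaves to 1.51 Å at the saddle and to 1.52 Å in the form it reaches. A turn about C7-C3 comes with the motion. The torsion S2-C7-C3-O4 reads 8° in the transition structure, against about 10° in the form it leaves and about 45° in the form it reaches. N1-C5 turns as well on the way.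

Now the energies. The zero is the starting form, in gas-phase electronic energy, save where noted. The path crosses a saddle point 17.9 kcal/mol above the start in electronic energy, and thermal terms give a free energy barrier of 16.7 kcal/mol at 298 K and one atmosphere (low modes treated after Grimme). The path started from a single initial conformer. Counted from the start, the final form is 3.8 kcal/mol higher in electronic energy. The final form faces a barrier of 14.1 kcal/mol in electronic energy for the way back. Just one of the two paths over the top was calculated. The free energy of the step at 298 K comes to 3.1 kcal/mol. OrbMol v2 imitates ωB97M-V with def2-TZVPD.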